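`C[C:5]1(C)NC(O)(O)[C:8]1=O.[OH2:6]`

Let us put the bonds on the board. C5-H6 forms and C8-O6 forms; O6-H6 breaks and C5-C8 breaks. That makes four changing bonds, and every one of them joins two of the same four atoms.

Now the molecules. The first partner is `C[C:5]1(C)NC(O)(O)[C:8]1=O`, a ring of four atoms: the carbon C5 with its two methyl groups, the nitrogen, a carbon that bears two hydroxyl groups, and the carbonyl carbon C8. The second partner is `[OH2:6]`, with O6 as its oxygen and H6 as one of its hydrogens. The product we draw as `C[CH:5](C)NC(O)(O)[C:8](=O)[OH:6]`. In it the ring is open. C8 has become the carbon of a carboxylic acid group, whose hydroxyl oxygen is O6, and C5 carries the former H6 beside its two methyl groups and the nitrogen.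

At the transition state the reacting atoms C5, C8, O6 and H6 close a ring of four atoms among themselves. We write our questions beside the drawing. Where on the path does the transition state lie? Does the hydrogen leave O6 while the new bonds are made, or in a separate event? How high is the climb?

We need two conventions for what comes next. For the bonds, by bond order is meant the Wiberg bond order in the IAO basis. For the energies, barriers are counted from the complex of the two partners; unless something else is named they are given in electronic energy, in the gas phase, at B3LYP-D3(BJ)/def2-SVP.

We start at the reactant end and look at where the water oxygen stands relative to the carbonyl carbon, and at whether H6 has any contact with C5. 1% into the stretch of the path in which the bonds change, the electronic energy at B3LYP-D3(BJ)/def2-SVP in the gas phase stands at 23.7 kcal/mol above the complex of the two partners; C5-H6 is 2.63 Å long (bond order 0.00), C8-O6 is 2.16 Å long (0.14), O6-H6 is 0.97 Å long (0.86), C5-C8 is 1.64 Å long (0.86).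

Next we ask for the top of the path. According to the calculation, the transition state comes at 57% of the stretch of the path in which the bonds change. By a second yardstick, judged by how far the bond changes have come, the transition state is central.

How high is that top? The path's own summit amounts to a 62.9 kcal/mol barrier in electronic energy above the complex of the two partners at B3LYP-D3(BJ)/def2-SVP in the gas phase. A single-point energy on the same geometry gives a 66.2 kcal/mol barrier in electronic energy above the complex of the two partners at ωB97M-V/def2-TZVP//B3LYP-D3(BJ)/def2-SVP in the gas phase.

Now we walk past the top and look at the hydrogen. Which atom holds H6 there, what remains between the two ring carbons, and what has O6 built up toward C8? 74% into the stretch of the path in which the bonds change, the electronic energy at B3LYP-D3(BJ)/def2-SVP in the gas phase stands at 33.9 kcal/mol above the complex of the two partners; C5-H6 is 1.10 Å long (bond order 0.73), C8-O6 is 1.65 Å long (0.75), O6-H6 is 1.65 Å long (0.05), C5-C8 is 2.18 Å long (0.09).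

That leaves the question of the sequence. We ask it for the hydrogen, which has to pass from the oxygen to the carbon across the ring of reacting atoms. The computed path has a clear word on this pair: along the path O6-H6 and C5-H6 change together.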